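In `Br[C:6]([CH:4]=[CH2:1])=[CH2:3].FC[CH:9]=[O:8]>>FC[C@H:9]1[CH2:1][CH:4]=[C:6](Br)[CH2:3][O:8]1`, two bonds form: C1-C9 joins one end of the diene to the carbonyl carbon, and C3-O8 joins the other end to the carbonyl oxygen. In the same step, C1-C4, C6-C3 and C9-O8 each drop to a single bond, and C4-C6 rises to a double bond. The ring that closes holds six atoms: C1, C4, C6, C3, O8 and C9.

The second reaction, `CCC[C:6]([CH:4]=[CH2:1])=[CH2:3].FC[CH:9]=[O:8]>>CCC[C:6]1=[CH:4][CH2:1][C@H:9](CF)[O:8][CH2:3]1`, carries the same labels and the same carbonyl partner, `[O:8]=[CH:9]CF`. It differs in one group: the bromine on C6 is replaced by a propyl group. C6 takes part in neither new bond. It is bonded directly to C3, which gains a bond to O8, and it stands two bonds away from C1, which gains a bond to C9. The change therefore sits next to a reacting terminus.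

What does this exchange do to the barrier? Does it alter the way the two new bonds grow? Where does each step end?

Unless something else is named, an energy here is an electronic energy at ωB97M-V/def2-TZVP on geometries from B3LYP-D3(BJ)/def2-SVP in the gas phase and a barrier is counted from the separated molecules. In the calculation, going from the bromo member to the propyl member lowers the barrier in electronic energy above the separated molecules at ωB97M-V/def2-TZVP//B3LYP-D3(BJ)/def2-SVP in the gas phase by 1.5 kcal/mol, from 23.3 kcal/mol to 21.8 kcal/mol.

Now the transition state of each member. In the bromo member the reacting atoms form a ring of six atoms, endo, and in the propyl member they also form a ring of six atoms, endo. Bond orders are Wiberg bond orders in the IAO basis, at B3LYP-D3(BJ)/def2-SVP. The group on C6 sits beside C3. How far has C3-O8 come at the transition state, how far has C1-C9 come, and what is the mean of the two? The two members are about the same in the mean share of their change in bond order that the two forming bonds have made, the share of its change in bond order that C1-C9 has made and the share of its change in bond order that C3-O8 has made, all at the transition state.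

How evenly do the bonds change in each member? Here the computed values give a direct comparison: the synchronicity at the transition state of the propyl member, 0.83, is smaller than that at the transition state of the bromo member, 0.89. And where on the path does the saddle point stand? The transition state is central in both members.

The step ends at the rings `FC[C@H]1CC=C(Br)CO1` and `CCCC1=CC[C@H](CF)OC1`. For these two closures, the reaction energy in electronic energy between the separate, relaxed molecules of the two sides at ωB97M-V/def2-TZVP//B3LYP-D3(BJ)/def2-SVP in the gas phase for the bromo member, -30.9 kcal/mol, and that for the propyl member, -31.1 kcal/mol, are about the same.

Does the gap between the members remain when the energies come from the geometry calculation itself? The barrier in electronic energy above the separated molecules at B3LYP-D3(BJ)/def2-SVP in the gas phase for the propyl member, 14.2 kcal/mol, is lower than that for the bromo member, 17.0 kcal/mol.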